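Groups at the reacting atoms, as drawn, in `C[CH:2]=[CH2:4].CC(C)(O)[CH2:6][NH2:5]>>C[CH2:2][CH3:4].[H]/[N:5]=[CH:6]/C(C)(C)O`: C2 carries a methyl group and one hydrogen, C4 is the methylene end of the alkene, and C6 is a methylene carbon joined to N5 and to a carbon with two methyl groups and a hydroxyl group. The bonds that change in this step: two carbon-hydrogen bonds form, a carbon-hydrogen bond breaks, a hydrogen-nitrogen bond breaks, a carbon-nitrogen single bond becomes a double bond and a carbon-carbon double bond becomes a single bond; the members of its class, steps that start from two molecules, drawn from a public data set and recomputed here, share this pattern. Of a structure only the changing bonds, and which of them have an atom in common, decide on membership; 10 non-hydrogen atoms is the largest member's size. Now the molecules. One is propene, its double bond between C2 and C4. The other is an amino alcohol: a primary amine, N5 with its two hydrogens, on C6, whose neighbour is the tertiary alcohol carbon. Both transferred hydrogens come from the amino alcohol, off neighbouring atoms, and each alkene carbon takes one. H6 goes from C6 to C2: C6-H6 breaks and C2-H6 forms. H5 goes from N5 to C4: N5-H5 breaks and C4-H5 forms. C2-C4 drops to a single bond and C6-N5 rises to a double bond. At the saddle point the reacting atoms form a ring of six atoms. New in the products: propane, with the former H6 on C2 and the former H5 on C4, and an imine, whose N5 bears one hydrogen and whose C6 bears one hydrogen and the alcohol carbon. Counted from the separated molecules: electronic energies, gas phase, geometries from B3LYP-D3(BJ)/def2-SVP throughout. +0.9 kcal/mol: by so much this step's barrier moves from M06-2X/def2-TZVP, 44.0 kcal/mol, to ωB97M-V/def2-TZVP, 44.9 kcal/mol. The 62 steps of its class computed alike show +0.6 kcal/mol in the median for that change, eight of ten between -0.1 kcal/mol and +1.1 kcal/mol: this step lies inside that span. The class's median move, +0.6 kcal/mol, is smaller than the allowance, so it is the allowance that counts; take the barrier at M06-2X/def2-TZVP of a next step computed alike and add the median of its class; the barrier at ωB97M-V/def2-TZVP should lie within 0.7 kcal/mol of that: eight of ten or more of the counted steps lay inside. Taken as it is, this step's barrier at M06-2X/def2-TZVP misses the one at ωB97M-V/def2-TZVP by 0.9 kcal/mol; with the median added it reads 44.6 kcal/mol and misses by 0.3 kcal/mol: within the allowance. This step belongs to the 62 steps counted.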